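`C=C(C[CH:9]=[O:4])[CH:1]([NH2:2])[CH2:7]O`

On the drawing, the aldehyde carbon C9 sits one methylene away from the branch carbon of the alkene, and on the other side of that branch carbon stands C1, which carries the amine nitrogen N2 and the hydroxymethyl carbon C7: `C=C(C[CH:9]=[O:4])[CH:1]([NH2:2])[CH2:7]O>>[H]/[N:2]=[CH:1]/C(=C)C[CH:9]([OH:4])[CH2:7]O`. The steps of one class all share one pattern of changing bonds between the same elements; in this step a carbon-carbon bond forms, a hydrogen-oxygen bond forms, a carbon-carbon bond breaks, a hydrogen-nitrogen bond breaks, a carbon-nitrogen single bond becomes a double bond and a carbon-oxygen double bond becomes a single bond; the members are steps that start from one molecule, taken from a public data set and computed anew. The class takes in which changing bonds share an atom and leaves out all else in a structure; in size the members go up to 10 non-hydrogen atoms. The reactant is one open chain, an amino alcohol that also holds an aldehyde and a terminal methylene on its alkene. C1 is a saturated carbon with one hydrogen, bonded to N2, C7 and the alkene. C7 bears two hydrogens and a hydroxyl group. N2 bears two hydrogens, and H2 is one of them. C9 bears one hydrogen, the double-bonded oxygen O4 and the methylene link to the alkene. C7-C1 breaks and C9-C7 forms, which carries the hydroxymethyl group from C1 to C9. In the same step N2-H2 breaks and O4-H2 forms. C1-N2 rises to a double bond and C9-O4 drops to a single bond. At the saddle point C1, N2, H2, O4, C9 and C7 make up a ring of six atoms. The product is an open chain with an imine at C1, and C9 is now an alcohol carbon bearing the hydroxyl group O4-H2 and the new bond to C7. Geometries from B3LYP-D3(BJ)/def2-SVP; on them electronic energies in the gas phase, barriers from the minimum at the reactant end of the path. 54.5 kcal/mol at B3LYP-D3(BJ)/def2-SVP, 65.8 kcal/mol at ωB97M-V/def2-TZVP: this step's barrier moves by +11.3 kcal/mol between the two. That move has a median of +4.8 kcal/mol in its class (60 steps computed alike) and runs from +2.3 kcal/mol to +8.0 kcal/mol in eight of ten: this step lies over the upper end of that span. What carries over to a next step computed alike is the barrier at B3LYP-D3(BJ)/def2-SVP plus the class's median, with an allowance of 3.2 kcal/mol, as an estimate of the barrier at ωB97M-V/def2-TZVP: eight of ten or more of the counted steps lay inside. With nothing added this step's barriers at B3LYP-D3(BJ)/def2-SVP and at ωB97M-V/def2-TZVP lie 11.3 kcal/mol apart; with the median added the sum reads 59.3 kcal/mol and misses by 6.5 kcal/mol: outside the allowance. This step is one of the 60 steps counted.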